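`C[C-:6](C)[N+:8]#[C:7]c1ccc(Cl)cc1.C[N:5]=[CH2:2]`

How much does the group on C7 matter to the height of the barrier when this ring closes? Let us put the reaction on the board, with the 4-chlorophenyl member as our drawing: `C[C-:6](C)[N+:8]#[C:7]c1ccc(Cl)cc1.C[N:5]=[CH2:2]>>C[C:6]1(C)[N:8]=[C:7](c2ccc(Cl)cc2)[CH2:2][N:5]1C`.

On the left stands `C[C-:6](C)[N+:8]#[C:7]c1ccc(Cl)cc1`, with a formal negative charge on C6, a formal positive charge on N8, and a triple bond between N8 and C7. Its partner is `[CH2:2]=[N:5]C`, with a double bond between C2 and N5 and a methyl group on N5. Now we read the bond changes off the drawing. Two bonds form, C7-C2 and C6-N5, while C2-N5 drops to a single bond and C7-N8 drops to a double bond. The product `CN1CC(c2ccc(Cl)cc2)=NC1(C)C` contains a five-membered ring.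

What differs from member to member? One position: the group on C7, and C7 is itself a reacting atom. The two methyl groups on C6 and the methyl group on N5 stay the same throughout. We can sort the six members into three sets by what stands on C7. In `[CH:7]#[N+:8][C-:6](C)C`, the hydrogen member, C7 carries a hydrogen atom. In the methyl, propyl and isopropyl members, as in `C[C-:6](C)[N+:8]#[C:7]C(C)C`, a saturated carbon is bonded to C7. In the 4-fluorophenyl and 4-chlorophenyl members, a benzene ring is bonded to C7, with the halogen on the ring position opposite that bond.

So how high are the barriers, and do the three sets separate? Before any energy goes on the board, we agree on the convention: the level is ωB97M-V/def2-TZVP//B3LYP-D3(BJ)/def2-SVP in the gas phase, the energies are given in electronic energy and a barrier is counted from the separated molecules, unless something else is named.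

We take the members in pairs and begin with one from the benzene-ring set and one from the saturated set: the barrier in electronic energy above the separated molecules at ωB97M-V/def2-TZVP//B3LYP-D3(BJ)/def2-SVP in the gas phase for the 4-chlorophenyl member, 1.7 kcal/mol, and that for the propyl member, 1.6 kcal/mol, are about the same. Now we put the isopropyl and hydrogen members side by side: the barrier in electronic energy above the separated molecules at ωB97M-V/def2-TZVP//B3LYP-D3(BJ)/def2-SVP in the gas phase for the hydrogen member, 2.7 kcal/mol, is higher than that for the isopropyl member, 1.4 kcal/mol. That leaves one pair, again drawn from two sets: the barrier in electronic energy above the separated molecules at ωB97M-V/def2-TZVP//B3LYP-D3(BJ)/def2-SVP in the gas phase for the 4-fluorophenyl member, 1.6 kcal/mol, and that for the methyl member, 1.8 kcal/mol, are about the same. Across all six members, the calculation finds a range of 1.3 kcal/mol between the lowest and the highest value of the barrier in electronic energy above the separated molecules at ωB97M-V/def2-TZVP//B3LYP-D3(BJ)/def2-SVP in the gas phase in the series.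

Does anything else shift from member to member? We take one quantity at a time, and the reaction energy comes next. In rising order of the reaction energy in electronic energy between the separate, relaxed molecules of the two sides at ωB97M-V/def2-TZVP//B3LYP-D3(BJ)/def2-SVP in the gas phase: the isopropyl member, -71.1 kcal/mol, and the methyl member, -71.1 kcal/mol, and the propyl member, -70.9 kcal/mol, and the 4-chlorophenyl member, -70.4 kcal/mol, and the 4-fluorophenyl member, -70.3 kcal/mol, about the same; the hydrogen member, -68.4 kcal/mol.

Now we turn to the saddle point, with a word on our bond orders: the bond orders are of Wiberg's kind, in the IAO basis, at B3LYP-D3(BJ)/def2-SVP. Where on the path does the saddle point stand? The transition state is early in all six members.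

Let us look closely at two members from different sets, the hydrogen member and the isopropyl member. How far have the new bonds come in each? The two forming bonds have made 25% of their change in bond order on average at the transition state of the hydrogen member, and the optimised structure has 2.25 Å for C7-C2 and 2.44 Å for C6-N5. Turning to the isopropyl member, the two forming bonds have made 22% of their change in bond order on average at the transition state of the isopropyl member, and its optimised structure has 2.27 Å for C7-C2 and 2.50 Å for C6-N5.

One question remains on the board: how evenly do the two bonds change? We take one member from each set, and the calculation assigns a synchronicity of 0.78 at the transition state of the hydrogen member, a synchronicity of 0.77 at the transition state of the 4-chlorophenyl member and a synchronicity of 0.74 at the transition state of the methyl member.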